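What does the transition state of `C[Si](C)(C)C[C:4]1=[C:7](C)[C:1](=[O:8])[C:6](=[O:2])[O:9]1>>C[Si](C)(C)C[C:4]([C:7](C)=[C:1]=[O:8])=[O:9].[C-:6]#[O+:2]` look like, and how high is its barrier?

Seeing only these structures, the forecaster pictured C6 leaving the ring as carbon monoxide, with the other four ring atoms relaxing into an open chain. As drawn, from left to right, this step is a loss of carbon monoxide from a furan-2,3-dione to an alpha-oxoketene.

Before we follow that reasoning, let us read the left side as drawn. The ring has five atoms: O9, C6, C1, C7 and C4. C6 carries O2 and C1 carries O8, so two carbonyl carbons sit side by side. C4 and C7 share the ring's double bond; C4 bears the trimethylsilylmethyl group and C7 bears a methyl group. On the right side, O9-C6 and C6-C1 are gone, and C6 departs with O2 as carbon monoxide. C6-O2 rises to a triple bond, O9-C4 rises to a double bond, C7-C4 drops to a single bond, and C1-C7 rises to a double bond, which leaves C1 and O8 at the end of the ketene.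

Now the reasoning, one bond at a time. The forecaster reasoned that C6-C1 should be weak because it joins two carbonyl carbons. Breaking it should also let the electrons of the C7-C4 double bond slide toward C1 and build the ketene. The forecaster judged O9-C6 to be a normal ester-type bond that would last longer. It reasoned that O9 would release C6 only once its lone pair could go into the new carbonyl at C4. It expected a transition state with C6-C1 stretched well beyond O9-C6. The forecaster assumed that the two sides would lie close in electronic energy, so the transition state should sit midway between them. The forecaster reasoned that losing the ring and its conjugation would cost real energy, and it thought that this cost would fix the height of the barrier.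

Keep those items apart in your head: two lengths, one position, one height. We will take them one at a time, beginning with the geometry.

The saddle point has a single imaginary frequency of 196i cm-1. Of the stretching of the two breaking bonds in the imaginary mode, O9-C6 makes up 36%. Now take O9-C6: the calculation has an O9-C6 distance of 1.39 Å at the reactant end of the path, and the saddle point shows an O9-C6 distance of 2.12 Å at the transition state. The forecast of 1.62 Å for O9-C6 was 0.50 Å too short. For C6-C1 the computed values are a C6-C1 distance of 1.56 Å at the reactant end of the path and a C6-C1 distance of 2.18 Å at the transition state. The forecast of 2.15 Å for C6-C1 was 0.03 Å too short, which counts as a hit.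

Next we look at the electrons. Charges are IAO charges and bond orders are Wiberg bond orders in the IAO basis, at B3LYP-D3(BJ)/def2-SVP. On C6 there stands a charge of 0.47 e on C6 at the reactant end of the path, beside a charge of 0.24 e on C6 at the transition state. The bond order of C6-C1 at the transition state, 0.28, is larger than that of O9-C6, 0.22. The leaving fragment has a C6-O2 bond order of 2.40 at the transition state. Among the remaining atoms the calculation shows an O9-C4 bond order of 1.59, a C1-C7 bond order of 1.47 and a C7-C4 bond order of 1.15. Beside them stands a C1-O8 bond order of 1.97.

How far have the two breaking bonds come? O9-C6 stands at 79% of its change in bond order, and C6-C1 stands at 68% of its change in bond order. By this measure, the forecaster's guess that O9-C6 would last longer than C6-C1 does not hold. On average the two breaking bonds stand at 73% of their change in bond order, with a synchronicity of 0.92 at the transition state. Along the path the bonds change in one stage. The blind forecast that the transition state would be central does not hold: the transition state is late.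

The height is the remaining question. What follows is electronic energy at ωB97M-V/def2-TZVP on geometries from B3LYP-D3(BJ)/def2-SVP in the gas phase wherever nothing else is named, with each barrier counted from the reactant at its lowest located minimum. The calculation arrives at a barrier of 31.7 kcal/mol in electronic energy above the reactant at its lowest located minimum at ωB97M-V/def2-TZVP//B3LYP-D3(BJ)/def2-SVP in the gas phase. The blind forecast of 32.0 kcal/mol for the barrier in electronic energy above the reactant at its lowest located minimum at ωB97M-V/def2-TZVP//B3LYP-D3(BJ)/def2-SVP in the gas phase was 0.3 kcal/mol too high, which counts as a hit.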